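The question: in the step `[N-:3]=[N+:1]=[O:9].N#CCOC(=O)[CH:6]=[CH2:2]>>N#CCOC(=O)[C@@H:6]1[N:3]=[N:1][O:9][CH2:2]1`, which bonds change between which atoms, and what can be said of its barrier from two kinds of calculation, for this step and for a next step of its class? In the alkene `N#CCOC(=O)[CH:6]=[CH2:2]`, the ester group sits on C6, which also bears one hydrogen, while C2 is a methylene end with two hydrogens. The alkoxy oxygen of the ester carries a methylene group, and that methylene carries the cyano group. In nitrous oxide, `[N-:3]=[N+:1]=[O:9]`, N1 is the central atom with the formal positive charge, N3 is the terminal nitrogen with the formal negative charge, and O9 is the terminal oxygen. The step drawn here, read from left to right, is a 1,3-dipolar cycloaddition of nitrous oxide to an alkene. O9-C2 forms at the methylene end, and N3-C6 forms at the carbon with the ester group. C2-C6 drops to a single bond, and O9-N1 drops to a single bond. The formal charges on N1 and N3 are gone as drawn. The product `N#CCOC(=O)[C@H:6]1[CH2:2][O:9][N:1]=[N:3]1` holds a new five-membered ring of C6, N3, N1, O9 and C2, in which C6 now bears N3, and C2 now bears O9. Geometries from B3LYP-D3(BJ)/def2-SVP; on them electronic energies in the gas phase, barriers from the separated molecules. 27.8 kcal/mol at B3LYP/def2-SVP, 23.3 kcal/mol at B3LYP-D3(BJ)/def2-SVP: this step's barrier moves by -4.5 kcal/mol between the two. The 79 steps of its class computed alike show -5.7 kcal/mol in the median for that change, eight of ten between -6.5 kcal/mol and -4.7 kcal/mol: this step lies over the upper end of that span. For a next step of this class computed alike, add the class's median to its barrier at B3LYP/def2-SVP and allow 1.0 kcal/mol either way for the barrier at B3LYP-D3(BJ)/def2-SVP: the sum lay that near in eight of ten or more of the steps counted. If nothing is added, this step's barrier at B3LYP/def2-SVP is 4.5 kcal/mol off the one at B3LYP-D3(BJ)/def2-SVP; the sum with the median, 22.1 kcal/mol, is 1.2 kcal/mol off, outside the allowance. The 79 steps counted include this step.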